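`C1C[C@@H:2]([O:3][CH:7]=[O:8])[CH2:6]C1`

H6-O8 has to be made and H6-C6 and C2-O3 have to be broken in `C1C[C@@H:2]([O:3][CH:7]=[O:8])[CH2:6]C1>>[OH:8][CH:7]=[O:3].C1C[CH:2]=[CH:6]C1`: what are the molecules on each side, and how do these bonds turn one side into the other?

The step drawn here, read from left to right, is an ester pyrolysis (syn elimination of an acid from a carboxylic or carbonic ester).

The left side is one molecule, `[O:8]=[CH:7][O:3][CH:2]1CCC[CH2:6]1`, the formate ester of cyclopentanol; the right side holds two, formic acid `[O:3]=[CH:7][OH:8]` and cyclopentene `[CH:6]1=[CH:2]CCC1`. In the ester, C2 and C6 are neighbours in a five-membered carbon ring. C2 carries O3 and one hydrogen; C6 carries H6 and one further hydrogen. O3 is joined to C7, which bears one hydrogen and is doubly bonded to O8. H6 passes from C6 to O8. C6-C2 rises to a double bond, the one of the cyclopentene. O3-C7 rises to a double bond and C7-O8 drops to a single bond: O8 ends as the hydroxyl oxygen of the acid, O3 as its carbonyl oxygen. At the transition state, H6, O8, C7, O3, C2 and C6 form a ring of six atoms.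

The comparison is of electronic energies in the gas phase; the two levels differ in how the energy is computed, not in the structures: the geometries are those of B3LYP-D3(BJ)/def2-SVP; a reaction energy is the difference between the separate, relaxed molecules of the two sides. From B3LYP/def2-SVP to B3LYP-D3(BJ)/def2-SVP this step's reaction energy goes from 15.9 kcal/mol to 20.1 kcal/mol, a shift of +4.2 kcal/mol. For this class (220 counted steps), the median shift is +4.8 kcal/mol and eight of ten fall between +3.9 kcal/mol and +6.5 kcal/mol; this step is among those counted and lies inside that span. With a further step of this class in hand, the estimate of the reaction energy at B3LYP-D3(BJ)/def2-SVP is the value at B3LYP/def2-SVP plus 4.8 kcal/mol; 1.7 kcal/mol is the margin, as far as that span reaches from the median; such a margin covers the move from one level to the other and says nothing of the error left at the second. For this step the rule yields 15.9 kcal/mol plus 4.8 kcal/mol, that is 20.7 kcal/mol, against 20.1 kcal/mol at B3LYP-D3(BJ)/def2-SVP; the difference, 0.6 kcal/mol, is inside the margin.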